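Two bonds have to form in `COC[C:1]#[N+:8][N-:9]C.[CH2:3]=[O:5]>>COC[C:1]1=[N:8][N:9](C)[CH2:3][O:5]1`: C1-O5 and N9-C3. Nothing has to break outright. C1-N8 is drawn triple on the left and double on the right. O5-C3 drops to a single bond. As drawn, from left to right, this step is a 1,3-dipolar cycloaddition of a nitrile imine to a carbonyl group. Partner A is `C[N-:9][N+:8]#[C:1]COC`, which bears C1, N8 and N9, and partner B is `[CH2:3]=[O:5]`, which bears C3 and O5.

Now the neighbours of the reacting atoms. C1 carries a methoxymethyl group. N9 carries a methyl group and holds the formal minus charge as drawn. The formal plus charge stands on N8. C3 carries two hydrogens. The product as drawn, `COC[C:1]1=[N:8][N:9](C)[CH2:3][O:5]1`, is a ring of five atoms: C1, N8, N9, C3 and O5.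

One convention for what comes next: by bond order is meant the Wiberg bond order in the IAO basis, by charge the IAO charge, at B3LYP-D3(BJ)/def2-SVP.

Now my questions. How long are the two forming bonds at the saddle point? How far has each one come? What about the bonds already present? Which partner hands electrons to which? How high is the barrier, and where does the step end?

I take the geometry now. The transition state has C1-O5 at 2.24 Å and N9-C3 at 2.07 Å at the transition state. The path ends with C1-O5 at 1.38 Å at the product end of the path and N9-C3 at 1.46 Å.

Next, the new bonds by bond order. The bond order of C1-O5 at the transition state, 0.18, is smaller than that of N9-C3, 0.36. C1-O5 has made 17% of its change in bond order at the transition state, and N9-C3 has made 32% of its change in bond order. The two forming bonds have made 24% of their change in bond order on average. I place the saddle point on the path: this is an early transition state.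

The bonds already present come next. I find a C1-N8 bond order of 2.14 at the transition state, an O5-C3 bond order of 1.63 and an N9-N8 bond order of 1.39. Is there a pause on the way? Along the path the bonds change in one stage.

Now the electrons. Partner A has given up 0.20 e of charge at the transition state, and partner B has taken up 0.20 e of charge at the transition state. O5 is the atom I check. I set a charge of -0.39 e on O5 at the reactant end of the path beside a charge of -0.48 e on O5 at the transition state.

Energy is all that remains. The setting, unless another is named: electronic energy, ωB97M-V/def2-TZVP//B3LYP-D3(BJ)/def2-SVP, the gas phase, with a barrier measured from the complex of the two partners. How high is the climb? The calculation gives a 6.6 kcal/mol barrier in electronic energy above the complex of the two partners at ωB97M-V/def2-TZVP//B3LYP-D3(BJ)/def2-SVP in the gas phase. And where does the step end? It ends with a reaction energy of -56.1 kcal/mol in electronic energy between the minima at the two ends of the path at ωB97M-V/def2-TZVP//B3LYP-D3(BJ)/def2-SVP in the gas phase.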